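Bonds to make and break, read off the labels in `FC(F)(F)c1cccc(/[CH:4]=[CH:6]/[CH2:5][B:7]2OCCO2)c1>>FC(F)(F)c1cccc([C@@H:4]([CH:6]=[CH2:5])[B:7]2OCCO2)c1`. B7-C4 forms and B7-C5 breaks, so one bond to boron is made and one is lost. C5-C6 rises to a double bond, and C6-C4 drops to a single bond.

As drawn, from left to right, this step is a 1,3-borotropic shift of an allylboron compound.

Notes on what sits where, because the labels do not run along the chain. The three carbons are connected in the order C4, C6, C5, with C6 in the middle in both structures. In the reactant `FC(F)(F)c1cccc(/[CH:4]=[CH:6]/[CH2:5][B:7]2OCCO2)c1`, C4 and C6 are the two alkene carbons, and the double bond is drawn trans. C4 carries one hydrogen and the aryl ring. C6 carries one hydrogen. C5 is a methylene group that links C6 to B7.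

The aryl ring is a benzene ring with a trifluoromethyl group meta to the chain. That group stays where it is throughout, and the aryl ring stays on C4.

Boron is part of a dioxaborolane ring. That ring has five members, namely boron, two oxygens and two carbons, and it appears unchanged on both sides. B7 therefore carries two oxygens in both structures, and its one bond to carbon is the only bond at boron that changes partner.

In the product `[CH2:5]=[CH:6][C@@H:4]([B:7]1OCCO1)c1cccc(C(F)(F)F)c1`, C4 is a saturated carbon with four different groups on it: hydrogen, the aryl ring, B7 and C6. It is drawn as a stereocentre. C6 and C5 now form a vinyl group, with C5 as a terminal methylene end. One molecule goes in and one comes out, and the two are isomers. Boron has gone from the methylene end of the chain to the carbon that holds the aryl ring, and the alkene now stands at the far end of the chain, away from that ring.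

Energies are electronic, at B3LYP-D3(BJ)/def2-SVP in the gas phase, counted from the minimum at the reactant end of the path; how far a bond has come means the share made of its change in Wiberg bond order between the path's two ends. The step has a barrier of 41.8 kcal/mol and a reaction energy of +5.9 kcal/mol. At the saddle point B7-C4 measures 1.84 Å (bond order 0.49) and B7-C5 measures 1.92 Å (bond order 0.44). On the mean the two forming and breaking bonds have come 54% of their way at the saddle point; the 52 steps of its class computed alike show a median of 54%, eight of ten between 51% and 58%: this step lies inside that span. These steps split at their median reaction energy, +5.4 kcal/mol: the less uphill half has its saddle points at a median of 53%, the other half at 54%: within a point of each other: in this class the two halves do not part; this step is of the more uphill half. Its class beside two others computed alike, in the order of their median reaction energies; each gives that median and the median of how far the bonds have come at the saddle points: 57 steps of the kind a 1,3-dipolar cycloaddition of an azomethine imine to an alkyne: -58.7 kcal/mol, 24%; 55 steps of the kind a 4 pi electrocyclic ring closure of a pentadienyl cation: -19.9 kcal/mol, 29%; this step's own class, 52 steps: +5.4 kcal/mol, 54%. In this step's class the bonds have come within 4 points of the class's median in eight of ten or more of the steps: so much to allow for on a next step of the class.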